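On seeing `N#Cc1ccc(-c2cccc(-[c:8]3[n:5][s:4][c:3](=O)[o:9]3)c2)cc1>>N#Cc1ccc(-c2cccc([C:8]#[N+:5][S-:4])c2)cc1.O=[C:3]=[O:9]`, the forecaster pictured a ring falling apart into two fragments.

As drawn, from left to right, this step is a loss of carbon dioxide from a 1,3,4-oxathiazol-2-one to a nitrile sulfide.

The ring as drawn has five atoms: C8, N5, S4, C3 and O9. N5 sits between C8 and S4, and O9 closes the ring between C3 and C8. C3 carries the exocyclic oxygen. C8 carries a benzene ring, which is linked at its meta position to a second benzene ring, and the cyano group stands para on that second ring. Two ring bonds break, C8-O9 and S4-C3. C3-O9 rises to a double bond in the carbon dioxide, and C8-N5 rises to a triple bond. C8, N5 and S4 remain on the aryl group as the nitrile sulfide.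

How high should the climb be? The forecaster reasoned that the biaryl substituent on C8 would be conjugated with the developing nitrile sulfide and would stabilize it slightly. The forecaster argued that an electron-poor aryl ring should make C8 a little more willing to give up oxygen. The forecaster judged this effect to be modest because the cyano group stood two rings away. It concluded that the barrier should be typical of thermal ring fragmentations.

How long should the two breaking bonds be at the transition state? The forecaster reasoned that S4-C3 was long and weak in the reactant. It argued that sulfur would tolerate partial negative charge well, so S4-C3 should be the further along in breaking. The forecaster expected C8-O9 to lag, since it saw partial double-bond character in that bond through the ring. From these thoughts it guessed one distance for each bond.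

Where on the path should the transition state stand? The forecaster reasoned that the products would lie higher in enthalpy than the reactant. It expected entropy to pay back only later. It concluded that the transition state should be central.

What links the two ends of the path? The calculation locates a saddle point with a single imaginary frequency of 412i cm-1. The path runs in one stage. Which bond carries the motion in that mode? Of the stretching of the two breaking bonds in the imaginary mode, C8-O9 makes up 60%.

Now the carbon-oxygen bond of the ring. The optimised ring has C8-O9 measuring 1.37 Å at the reactant end of the path. The computed geometry then has C8-O9 measuring 2.05 Å at the transition state. The forecast of 1.82 Å for C8-O9 is 0.23 Å shorter than the calculated value.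

The sulfur-carbon bond is the next question. The ring carries S4-C3 measuring 1.79 Å at the reactant end of the path. The structure at the top of the path has S4-C3 measuring 2.20 Å at the transition state. The forecast of 2.12 Å for S4-C3 is 0.08 Å shorter than the calculated value and counts as a hit.

What does the step cost in energy? For the energetics, unless something else is named, an energy here is a free energy (harmonic, 1 M) at PBE0-D3(BJ)/def2-SVP on geometries from B3LYP-D3(BJ)/def2-SVP in the gas phase, and a barrier is counted from the minimum at the reactant end of the path. The step as a whole comes with a reaction energy of 10.0 kcal/mol in free energy (harmonic, 1 M) between the minima at the two ends of the path at PBE0-D3(BJ)/def2-SVP//B3LYP-D3(BJ)/def2-SVP in the gas phase. And the climb itself? The barrier in free energy (harmonic, 1 M) above the minimum at the reactant end of the path in the gas phase, always with the saddle point and the minima on both sides as optimised at B3LYP-D3(BJ)/def2-SVP, comes to 30.8 kcal/mol at B3LYP-D3(BJ)/def2-SVP, 35.2 kcal/mol at M06-2X/6-311+G(d,p), 38.4 kcal/mol at M06-2X/6-31G(d), 38.5 kcal/mol at ωB97M-V/def2-TZVP and 36.9 kcal/mol at PBE0-D3(BJ)/def2-SVP. The blind forecast of 32.0 kcal/mol for the barrier in free energy (harmonic, 1 M) above the minimum at the reactant end of the path at PBE0-D3(BJ)/def2-SVP//B3LYP-D3(BJ)/def2-SVP in the gas phase lies 4.9 kcal/mol under the calculated value.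

One question remains: where on the path does the transition state stand? The bond orders are of Wiberg's kind, in the IAO basis and the charges are IAO charges, at B3LYP-D3(BJ)/def2-SVP. The two ring bonds that break show C8-O9 with a bond order of 0.27 at the transition state and S4-C3 with a bond order of 0.52. Beside them stand C8-N5 with a bond order of 2.22 and C3-O9 with a bond order of 1.54. C8-O9 stands at 74% of its change in bond order, and S4-C3 stands at 50% of its change in bond order. The forecast that S4-C3 would be the further along in breaking does not hold: C8-O9 leads. The two breaking bonds have made 62% of their change in bond order on average. The blind forecast that the transition state would be central does not hold: the transition state is late.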